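How high is the barrier to carrying one ring past the other in these two molecules, and which barrier is the higher? The answer starts at the drawings, with the atoms around the moving bond. Case A is `c1c[c:3]([c:7]([cH:1]c1)-[n:8]1[n:5]c(C)c2C(CC(C)([CH2:2][c:6]21)C)=O)Cl`: a pyrazole fused to a cyclohexanone that holds a pair of methyl groups on a single ring carbon, with a further methyl group on the pyrazole and a benzene ring on N8. Case B is `[cH:16]1c(C)[nH]c2[c:12]1[c:9](-[c:13]1[c:15](cc(Cl)c(OC)[cH:17]1)[Cl:14])[n:11]c(C)n2`: a pyrimidine fused to a pyrrole, each of these rings with a methyl group, and on C9 a benzene ring bearing chlorines and a methoxy group. A neural network potential named OrbMol v2 supplied the energies and coordinates. Both drawings share a plan: a benzene ring hangs on a fused pair of rings, and a chlorine sits on an ortho carbon of that benzene ring. The step, each time, is a biaryl-type turn through the plane. The difference at the moving part lies on the fused side, where the bond leaves a ring nitrogen of the pyrazole in case A and a ring carbon of the pyrimidine in case B. No bond forms or breaks along the way, and start and end carry identical connections.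

Around N8-C7 of case A, N5 is bare, C6 belongs to a fused ring, C1 bears a hydrogen and C3 bears a chlorine. Going through the plane brings C6 of case A past C1 and N5 past C3. The twist about N8-C7 of case A goes from about 70° in the first minimum to 7° in the transition state and to about 65° in the second minimum. H2 sits on the cyclohexanone carbon bonded to C6, and H1 lies on the benzene ring. Where C6 of case A passes C1, H2···H1 closes to 1.82 Å in the transition structure. Gas-phase electronic energy is meant, counted from the starting minimum. The calculation gives a barrier of 12.8 kcal/mol for case A. A single starting conformer stands behind each barrier. End minus start of case A is 0.1 kcal/mol, too little to call one the lower.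

The second drawing is read in the same way, with the pyrimidine taking the place of the pyrazole. Around C9-C13 of case B, C12 belongs to a fused ring, N11 is bare, C15 bears a chlorine and C17 bears a hydrogen. Going through the plane brings C12 of case B past C17 and N11 past C15. The twist of one ring against the other of case B is about 55° in the first minimum, 0° at the transition state and about 60° in the second minimum. At the saddle point the torsion angle C12-C9-C13-C15 of case B comes to 180°. H16 sits on the pyrrole carbon bonded to C12, and H17 lies on the benzene ring. Where C12 of case B passes C17, H16···H17 closes to 1.79 Å at the saddle point. At the transition state, where N11 of case B meets C15, N11···Cl14 is down to 2.86 Å. In the first minimum the angle C12-C9-C13 of case B is 121°, at the transition state 125°, in the second minimum 121°. C9-C13 of case B is 1.49 Å at all three points. The same treatment gives a barrier of 7.0 kcal/mol for case B. End minus start of case B is 0.0 kcal/mol, too little to call one the lower. The potential imitates ωB97M-V in def2-TZVPD. The path taken counts alongside the method. Each molecule has one computed transition state here, and more may exist. With both values in hand, the comparison asked for can be stated. Case A has the higher barrier, 5.8 kcal/mol above that of case B. The pyrazole carries a cyclohexanone with its ketone and methyl groups, the pyrimidine carries a pyrrole, and the benzene ring holds a chlorine alone in case A but chlorines and a methoxy group in case B. The molecules differ in more than the groups next to the axis.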